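`C/[N+:3]([CH2-:6])=[CH:1]/C#N.C/[CH:4]=[CH:7]/C#N>>C[N:3]1[CH2:6][C@H:7](C#N)[C@@H:4](C)[C@@H:1]1C#N`

`C/[N+:3]([CH2-:6])=[CH:1]/C#N.C/[CH:4]=[CH:7]/[N+](=O)[O-]>>C[N:3]1[CH2:6][C@@H:7]([N+](=O)[O-])[C@H:4](C)[C@H:1]1C#N`

The pair shown is made of two reactions of a single class: from left to right as drawn, a 1,3-dipolar cycloaddition of an azomethine ylide to an alkene each time.

The same azomethine ylide stands on the left-hand side of both reactions: N3 carries a methyl group and a positive formal charge, a double bond joins it to C1, which bears a cyano group, and a single bond joins it to the methylene end C6, which carries the negative formal charge. Its partner in both reactions is an alkene with the double bond C4-C7 and a methyl group on C4. In the cyano member C7 bears a cyano group; in the nitro member C7 bears a nitro group, and this is the one change between the two. The right-hand side of each reaction is a single molecule with a saturated ring of five atoms, one of them nitrogen. Two bonds are new there, C1-C4 and C6-C7, and they close the ring through N3. No link between two atoms is lost: C4-C7 drops to a single bond, the double bond between N3 and C1 is drawn single, and the formal charges on N3 and C6 are gone. On both sides the changed group sits directly on C7, an atom of the new bond C6-C7, and next to C4, which carries the new bond C1-C4.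

What is compared throughout is the electronic reaction energy at B3LYP-D3(BJ)/def2-SVP; lower means more negative or less positive, and a lower member is named only where the two differ by more than 1.0 kcal/mol; right-hand side less left-hand side, taken between the separate, relaxed molecules of the two sides: that is either member's reaction energy; structures are not part of the comparison: reactants and products are the gas-phase ones in both media. For the reaction energy in the gas phase the calculation returns -52.7 kcal/mol for the cyano member and -55.9 kcal/mol for the nitro member: the nitro member is lower in reaction energy by 3.2 kcal/mol. The reaction energies in a conductor-like polarizable continuum model of toluene are -50.2 kcal/mol (the cyano member) and -53.0 kcal/mol (the nitro member); the nitro member's reaction energy is the lower of the two, by 2.8 kcal/mol. The difference, the nitro member's reaction energy less the cyano member's, is what a formal exchange would cost or give: the nitro member's reaction forwards together with the cyano member's backwards. Between the gas phase and the conductor-like model of toluene the shifts in reaction energy are +2.5 kcal/mol for the cyano member, +2.9 kcal/mol for the nitro member; the difference between the two changes by 0.4 kcal/mol, from -3.2 kcal/mol to -2.8 kcal/mol. Within the class (381 counted pairs from 354 reactions), by size, reaction energies shift by 2.3 kcal/mol in the median and differences change by 0.3 kcal/mol; eight in ten differences change by no more than 0.5 kcal/mol; a lower member can be named in the gas phase in 298 pairs: in the conductor-like model of toluene the same member is lower in 288, the other in none, and the call is too close in 10; this pair was itself counted. If the pair is a new one of this class, the difference in the gas phase is kept as the estimate in the conductor-like model of toluene, with 0.5 kcal/mol either way covering eight cases out of ten; the lower member stays the lower in 288 of 298 pairs that can be ranked; the 0.3 kcal/mol of a difference compares with 2.3 kcal/mol for a reaction energy on its own: at least double; the counts compare one setting with the other and give no verdict on the continuum model. Held against that rule, this pair's difference changes by 0.4 kcal/mol, within the rule's 0.5 kcal/mol; the nitro member stays the lower member, in the gas phase and in the conductor-like model of toluene.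

How often such an estimate holds was counted on some computed cases of the class; for further cases it may hold less often.

On the same geometries the more reliable ωB97M-V/def2-TZVP gives gas-phase reaction energies of -60.8 kcal/mol for the cyano member and -63.0 kcal/mol for the nitro member.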